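A saturated carbon hopping over a small ring: that was the forecaster's first thought on seeing the structures. I note it and lay out the structures for myself before going on.

The reactant is `[H]/N=[CH:2]\[N:8](N)[C:6](=C)[CH2:9]C`. N8 is bonded to C2, to C6 and to an amino group. C6 carries a terminal methylene group and C9. C9 is the inner carbon of an ethyl group. The products are `[H]/N=[CH:2]\[CH2:9]C` and `C=[C:6]=[N:8]N`. I compare the two sides. C9-C2 forms. C9-C6 breaks. N8-C2 breaks. N8-C6 rises to a double bond. The reacting atoms C9, C6, N8 and C2 close a ring of four atoms at the saddle point. One molecule gives two.

Now the forecaster's reasoning. The forecaster pictured the step as a shift of the ethyl carbon from one carbon to the other over the four-membered ring. It reasoned that a saturated migrating carbon could not keep good overlap with both partners at once. The forecaster argued that the electron count of this small cycle would push the barrier up. On the energy balance, the forecaster thought that the products should lie above the reactant. The forecaster concluded that the transition state would therefore be central. For the geometry, it expected C9 to sit roughly equally distant from C6 and C2, with both partial bonds stretched. The forecaster thought that the forming bond would be somewhat the longer of the two, because it should run behind the breaking of the carbon-nitrogen bond.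

That is the forecast. I turn to the geometry of the saddle point. The calculation gives 2.05 Å for C9-C2 and 2.47 Å for C9-C6 and 1.49 Å for N8-C2 at the transition state. On the two bonds to C9: C9-C6 at the transition state, 2.47 Å, is longer than C9-C2, 2.05 Å. The guess that the forming bond would be the longer of the two does not hold.

How far has each bond come? A word on definitions: the charges are IAO charges and the bond orders are of Wiberg's kind, in the IAO basis, at B3LYP-D3(BJ)/def2-SVP on the data set's geometries. The calculation gives a C9-C2 bond order of 0.44 at the transition state and a C9-C6 bond order of 0.22. For the bond to nitrogen it gives an N8-C2 bond order of 0.84, and for the bond inside the cumulene fragment an N8-C6 bond order of 1.62. In shares of change: C9-C2 has made 44% of its change in bond order, and C9-C6 has made 78% of its change in bond order. For the third bond, N8-C2 has made 24% of its change in bond order. The guess that the forming bond would run behind the breaking of the carbon-nitrogen bond does not hold. Over the set, the three forming and breaking bonds have made 49% of their change in bond order on average. I look at the migrating carbon too, and the calculation gives a charge of -0.35 e on C9.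

Now I need energies. The convention: energies are given in electronic energy at B3LYP-D3/TZVP in the gas phase, unless something else is named, and a barrier is counted from the reactant as the data set optimised it on its own. The energies are the RGD1 data set's own, at B3LYP-D3/TZVP; the set assigned the saddle point to this reaction with a trained classifier and reports no path followed from it at a DFT level; bond orders and charges are ours, at B3LYP-D3(BJ)/def2-SVP on the data set's geometries. For the forward step the calculation gives a 108.5 kcal/mol barrier in electronic energy at B3LYP-D3/TZVP in the gas phase (above the reactant as the data set optimised it on its own). Between the two sides it gives a reaction energy in electronic energy at B3LYP-D3/TZVP in the gas phase (between the molecules of the two sides, each as the data set optimised it on its own) that comes to 30.7 kcal/mol. For the back reaction it gives a reverse barrier in electronic energy at B3LYP-D3/TZVP in the gas phase (above the separate products, each as the data set optimised it on its own) that comes to 77.8 kcal/mol.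

I go through the items one at a time. On the forming bond: the blind forecast of 2.18 Å for C9-C2 at the transition state came out 0.13 Å too long, which counts as a hit. On the breaking carbon-carbon bond: the forecast of 2.08 Å for C9-C6 came out 0.39 Å too short. On the position of the saddle point: the blind forecast that the transition state would be central holds: this is a central transition state. On the barrier: the blind forecast of 57.0 kcal/mol for the barrier in electronic energy at B3LYP-D3/TZVP in the gas phase (above the reactant as the data set optimised it on its own) came out 51.5 kcal/mol too low.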